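Question: which bonds are made and which are given up in the step `C[C:3](=[O:8])[C:1](c1ncco1)=[C:9]=[O:7].C1C[C:2](=[O:10])C1>>C[C:3]1=[C:1](c2ncco2)[C:9](=[O:7])[O:10][C:2]2(CCC2)[O:8]1`, and what does each molecule bring to the product?

Two bonds have to be made, O8-C2 and C9-O10, and the double bonds O8-C3, C1-C9 and C2-O10 each drop to a single bond, while C3-C1 rises to a double bond.

The step drawn here, read from left to right, is a [4+2] cycloaddition of an alpha-oxoketene with a carbonyl compound to a 1,3-dioxin-4-one.

One reactant, `C[C:3](=[O:8])[C:1](=[C:9]=[O:7])c1ncco1`, is the ketene. Its carbon C1 is joined by a double bond to C9, the ketene carbon that bears O7. C1 also carries an oxazole ring, attached through the ring carbon that lies between nitrogen and oxygen, and C3, the carbon of an acetyl group with its methyl group and O8. The other reactant, `[O:10]=[C:2]1CCC1`, is cyclobutanone: C2 is its carbonyl carbon, O10 its carbonyl oxygen, and a methylene group stands on either side of C2.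

The product is `C[C:3]1=[C:1](c2ncco2)[C:9](=[O:7])[O:10][C:2]2(CCC2)[O:8]1`. It contains a six-membered ring holding two oxygen atoms, and a four-membered ring of carbon atoms. In the oxygen-containing ring, O8 links C3 to C2, O10 links C2 to C9, and C1 stands between C9 and C3. C2 bears O8 and O10 and belongs to both rings, as their spiro atom. At the new double bond, C3 bears the methyl group and C1 the oxazole ring. C9 is now a carbonyl carbon, with O7 as its oxygen and O10 as its neighbour in the ring.

A reaction energy is the difference between the separate, relaxed molecules of the two sides; the comparison is of electronic energies in the gas phase; the two levels differ in how the energy is computed, not in the structures: the geometries are those of B3LYP-D3(BJ)/def2-SVP.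

At M06-2X/def2-TZVP this step's reaction energy is -30.7 kcal/mol; at ωB97M-V/def2-TZVP it is -28.9 kcal/mol: a shift of +1.8 kcal/mol.

In this class, with 473 steps counted, the shift has its median at +1.9 kcal/mol; +1.2 kcal/mol to +2.5 kcal/mol holds eight of ten; this step, one of those counted, lies inside that span.

For a further step in this class, the reaction energy at ωB97M-V/def2-TZVP is estimated as the one at M06-2X/def2-TZVP plus 1.9 kcal/mol, give or take 0.7 kcal/mol, as far as that span reaches from the median; the margin tells how well the one level can stand in for the other in this class, not how accurate either is.

This step by the rule: -30.7 kcal/mol plus 1.9 kcal/mol comes to -28.8 kcal/mol; at ωB97M-V/def2-TZVP the calculation gives -28.9 kcal/mol; the difference, 0.1 kcal/mol, is inside the margin.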